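The chloro member: `Cl[C:8]1=[CH:1][CH:7]=[CH:9]C1.FC(F)(F)[CH:3]=[O:2]>>FC(F)(F)[C@@H:3]1[C@:8]2(Cl)C[C@@H:9]([CH:7]=[CH:1]2)[O:2]1`. The methyl member: `C[C:8]1=[CH:1][CH:7]=[CH:9]C1.FC(F)(F)[CH:3]=[O:2]>>C[C@@:8]12C[C@@H:9]([CH:7]=[CH:1]1)[O:2][C@@H:3]2C(F)(F)F`. One class holds both reactions shown: taken from left to right as drawn, either one is a hetero-Diels-Alder reaction of a diene with a heterodienophile.

Both left-hand sides hold the same aldehyde, whose carbon C3 bears a trifluoromethyl group and a double bond to O2. Beside it stands a five-membered carbon ring with one double bond between C8 and C1, a second between C7 and C9, and a methylene carbon that links C9 to C8. The right-hand side of each reaction is one bicyclic molecule: a six-membered ring runs through C8, C3, O2, C9, C7 and C1, and the methylene carbon bridges C8 and C9. Two bonds are new on that side: C8-C3 forms, and C9-O2 forms. No bond is broken as drawn. Among atoms already bonded, C3-O2 drops to a single bond, C8-C1 drops to a single bond, C7-C9 drops to a single bond, and C1-C7 rises to a double bond. The one group that is changed sits on C8: a chlorine atom in the chloro member, a methyl group in the methyl member. On the left-hand side it stands on C8 as an end of the double bond to C1; on the right-hand side it stands on C8 as a bridgehead bonded to C3. The other new bond, C9-O2, stands further off, with the methylene carbon between C8 and C9.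

Structures are not part of the comparison: reactants and products are those optimised at B3LYP-D3(BJ)/def2-SVP for both levels; for both members the reaction energy is taken between the separate, relaxed molecules of the two sides, right-hand side less left-hand side; only the level changes; the reaction energies stay electronic and in the gas phase; which member has the lower, that is the more negative, reaction energy is said only for differences above 1.0 kcal/mol. The chloro member's reaction energy at B3LYP-D3(BJ)/def2-SVP amounts to -16.6 kcal/mol, the methyl member's to -18.6 kcal/mol: the methyl member is lower in reaction energy by 2.0 kcal/mol. Taken at B3LYP-D3(BJ)/def2-TZVP, the reaction energy is -8.8 kcal/mol in the chloro member's case and -10.7 kcal/mol in the methyl member's, so that the methyl member lies 1.9 kcal/mol lower. On paper, the methyl member's reaction forwards and the chloro member's backwards add up to an exchange, whose energy is the methyl member's reaction energy less the chloro member's. The shifts from B3LYP-D3(BJ)/def2-SVP to B3LYP-D3(BJ)/def2-TZVP are +7.8 kcal/mol (the chloro member) and +7.9 kcal/mol (the methyl member); the difference was -2.0 kcal/mol and becomes -1.9 kcal/mol: a change of 0.1 kcal/mol. The count for this class covers 527 pairs built from 530 reactions: the median sizes are 6.7 kcal/mol for the shift of a reaction energy and 0.4 kcal/mol for the change of a difference; in eight pairs out of ten the change stays at 1.0 kcal/mol or less; of 381 pairs with a lower member at B3LYP-D3(BJ)/def2-SVP, that member is still the lower at B3LYP-D3(BJ)/def2-TZVP in 360, the other one in 2, and the call is too close in 19; that count includes this pair. For a pair of the class that was not counted, take the difference at B3LYP-D3(BJ)/def2-TZVP to be its value at B3LYP-D3(BJ)/def2-SVP: within 1.0 kcal/mol of that value eight times out of ten; in 360 of the 381 ranked pairs the lower member stays the same; single reaction energies are shifted at least twice as much, 6.7 kcal/mol against 0.4 kcal/mol in the median; the 1.0 kcal/mol reflects how the differences scatter, not how accurate either level is. This pair's own difference changes by 0.1 kcal/mol between the two settings, within the rule's 1.0 kcal/mol; the methyl member stays the lower member, at B3LYP-D3(BJ)/def2-SVP and at B3LYP-D3(BJ)/def2-TZVP.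

How often such an estimate holds was counted on some computed cases of the class; for further cases it may hold less often.

B3LYP-D3(BJ)/def2-TZVP puts the reaction energies too high: on the same geometries ωB97M-V/def2-TZVP gives -18.3 kcal/mol for the chloro member and -20.4 kcal/mol for the methyl member.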